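`COC[C:1](=[CH2:6])[CH2:8][O:4][C:3](SC)=[S:9]>>COC[C:1]([CH2:6][S:9][C:3](SC)=[O:4])=[CH2:8]`

`CS[C:3]([O:4][CH2:8][C:1](c1ccc([N+](=O)[O-])cc1)=[CH2:6])=[S:9]>>CS[C:3](=[O:4])[S:9][CH2:6][C:1](c1ccc([N+](=O)[O-])cc1)=[CH2:8]`

The two reactions drawn here belong to one class: read from left to right, each is a [3,3] rearrangement of an O-allylic thiono compound to the S-allylic thiolo compound, drawn as one step.

One thing differs between the two structures: the group on C1, which is methoxymethyl in the methoxymethyl member and 4-nitrophenyl in the 4-nitrophenyl member. The rest of the drawing carries over, labels included.

Reactants first. C3 is a thiocarbonyl carbon: it holds S9 by a double bond, O4 by a single bond, and a methylthio group. O4 leads through the methylene carbon C8 to C1, and C1 is doubly bonded to the terminal methylene C6.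

In both members, S9-C6 forms and O4-C8 breaks. In the same step, S9-C3 drops to a single bond, C3-O4 rises to a double bond, C1-C6 drops to a single bond and C8-C1 rises to a double bond.

Where the varied group sits: on C1, which neither gains nor loses a neighbour. C1 is bonded directly to C6 and C8, the two carbons that gain and lose a bond. In the methoxymethyl member, C1 carries a methylene carbon bearing a methoxy oxygen. In the 4-nitrophenyl member, C1 carries a benzene ring with a nitro group para to that attachment.

Products: C3 is now a carbonyl carbon holding O4 by a double bond, S9 by a single bond, and the methylthio group. S9 leads through the methylene C6 to C1, C8 is the terminal methylene, and the varied group is still on C1.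

The level and the medium stay the same throughout: B3LYP-D3(BJ)/def2-SVP, in the gas phase; the two barriers have the same kind of zero: the reactant at its lowest located minimum; both kinds of energy are computed on one set of geometries, optimised at B3LYP-D3(BJ)/def2-SVP, with the harmonic frequencies from there; gaps of 1.0 kcal/mol or less are left uncalled; for the free energies every molecule counts as an ideal gas at 1 atm and 298.15 K.

The barriers in electronic energy are 26.7 kcal/mol for the methoxymethyl member and 23.8 kcal/mol for the 4-nitrophenyl member; the gap is 2.9 kcal/mol, and the lower barrier is the 4-nitrophenyl member's.

In free energy one finds a barrier of 24.3 kcal/mol for the methoxymethyl member and of 23.8 kcal/mol for the 4-nitrophenyl member; the gap, 0.5 kcal/mol, is too close to call.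

The change from electronic energy to free energy moves the methoxymethyl member's barrier by -2.4 kcal/mol and the 4-nitrophenyl member's by 0.0 kcal/mol; the gap, the 4-nitrophenyl member's barrier less the methoxymethyl member's, goes from -2.9 kcal/mol to -0.5 kcal/mol: a move of 2.4 kcal/mol.

With 155 pairs of 135 reactions of this class counted, a gap moves by 0.6 kcal/mol in the median where a barrier moves by 0.8 kcal/mol (sizes alone), and by 1.1 kcal/mol or less in eight pairs of ten; of the 83 pairs whose gap is called in electronic energy, the order in free energy is the same in 65, the reverse in none and too close to call in 18; the count takes in this pair too.

As for a further pair of this class, the estimate of the gap in free energy is the gap in electronic energy, to within 1.1 kcal/mol in eight cases of ten; a barrier by itself moves by 0.8 kcal/mol in the median, more than a gap (0.6 kcal/mol) but less than twice as far; what is counted is what the change of the kind of energy does to a pair's gap, not the error of the harmonic treatment.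

Here the gap moves by 2.4 kcal/mol, which is beyond the allowance of 1.1 kcal/mol; the order of the two is called in electronic energy and too close to call in free energy.

How often such an estimate holds was counted on some computed cases of the class; for further cases it may hold less often.

The members are compared by their boat transition states, and the chair ones are left out.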